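Student: What has to happen in this step, and what does it cost: `O=S(NC(N(C[CH:6]=[CH2:9])c1[c:7]c(c(Cl)cc1C)Cl)=O)(=O)c1ccc(cc1)C>>c1(Cl)c([c:7]2c(N(C(NS(=O)(c3ccc(cc3)C)=O)=O)C[C@@H:6]2[CH2:9])c(C)c1)Cl`?

Tutor: How high is the barrier to joining C7 to C6? Begin with the drawing.

In kind, the step is a five-membered ring closure by an aryl radical onto an allyl group. One bond forms, C6-C7, and C9-C6 becomes a single bond. In the drawn product, C9 is a methylene end that carries the unpaired electron.

Now look at the neighbours. C7 is the ring carbon drawn as the radical centre, set between the carbon that bears the nitrogen and a carbon that bears chlorine. The aromatic ring also carries a second chlorine and a methyl group. C6 is joined to a methylene group on that same nitrogen, and the nitrogen also carries a carbonyl group. The new ring closes through C7, the nitrogen-bearing ring carbon, the nitrogen, the methylene group and C6.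

So three questions are open. How close are C6 and C7 at the saddle? How much has C9-C6 stretched there? And where does the product lie in energy?

The reactant has C9-C6 of length 1.32 Å in the path's first minimum. The transition state shows C6-C7 measuring 2.30 Å at the saddle point and a C9-C6 distance of 1.35 Å at the saddle point. The product has C6-C7 measuring 1.52 Å at the product end and a C9-C6 distance of 1.48 Å at the product end of the path.

Now for the energies. Barriers count from the starting minimum, in gas-phase electronic energy. Both energies and geometries stem from OrbMol v2, which is a neural network potential. This ring closure has a 2.2 kcal/mol barrier. For the whole step, the calculation finds a -33.3 kcal/mol reaction energy between the path's two minima. One starting conformer lies behind the barrier. The potential aims to copy ωB97M-V/def2-TZVPD.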